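`C[CH2:5][OH:1].FC(F)[C:3](c1cccc(Cl)c1)=[O:7]>>C[CH:5]=[O:1].FC(F)[C@@H:3](c1cccc(Cl)c1)[OH:7]`

`C[CH2:5][OH:1].COc1ccccc1[C:3](C(F)F)=[O:7]>>C[CH:5]=[O:1].COc1ccccc1[C@H:3](C(F)F)[OH:7]`

As drawn, from left to right, either reaction is an uncatalysed transfer of two hydrogens from an alcohol to a carbonyl group.

What stays the same in the 3-chlorophenyl member and the 2-methoxyphenyl member is the alcohol and the core of the carbonyl partner. The alcohol is ethanol: C5 carries a methyl group, H5 and O1, and O1 carries H1. The carbonyl partner is a ketone whose carbonyl carbon C3 is double-bonded to O7 and also carries a difluoromethyl group and a substituted phenyl ring. In both members, H5-C3 and H1-O7 form, and H5-C5 and O1-H1 break. C5-O1 rises to a double bond, and C3-O7 drops to a single bond.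

The one group that is changed is the substituted phenyl ring, which is attached directly to C3, an atom that gains a bond. In the 3-chlorophenyl member, the ring carries a chlorine atom, with one ring carbon between the carbon bearing the chlorine and the carbon bonded to C3. In the 2-methoxyphenyl member, the ring carries a methoxy group on the carbon right next to the one bonded to C3. Neither the chlorine atom nor the methoxy group is bonded to a reacting atom. One product of both members is acetaldehyde, `C[CH:5]=[O:1]`. The other is a secondary alcohol in which C3 bears the former H5, O7 with its H1, the difluoromethyl group and the ring: `O[C@H](c1cccc(Cl)c1)C(F)F` in the 3-chlorophenyl member and `COc1ccccc1[C@@H](O)C(F)F` in the 2-methoxyphenyl member.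

Two barriers that lie 1.0 kcal/mol or less apart count as too close to call; for either member a barrier is the height above the separated molecules; the energies in both media rest on the geometries optimised in the gas phase; every barrier below is an electronic energy at B3LYP-D3(BJ)/def2-SVP. The 3-chlorophenyl member's barrier stands at 17.7 kcal/mol and the 2-methoxyphenyl member's at 15.9 kcal/mol in the gas phase, a gap of 1.8 kcal/mol with the 2-methoxyphenyl member as the lower. For the 3-chlorophenyl member the barrier in a conductor-like polarizable continuum model of acetonitrile is 19.5 kcal/mol, for the 2-methoxyphenyl member it is 19.7 kcal/mol; the gap, 0.2 kcal/mol, is too close to call. Set against the gas phase, the conductor-like model of acetonitrile moves the 3-chlorophenyl member's barrier by +1.8 kcal/mol and the 2-methoxyphenyl member's by +3.8 kcal/mol; the 2-methoxyphenyl member's barrier less the 3-chlorophenyl member's makes a gap of -1.8 kcal/mol before the change and of +0.2 kcal/mol after, a move of 2.0 kcal/mol. For the 271 pairs counted in this class, which 267 reactions make up, a barrier's move has a median size of 2.4 kcal/mol, a gap's move one of 0.4 kcal/mol, and eight of ten gaps move by no more than 0.9 kcal/mol; of the 163 pairs with a called gap in the gas phase the order is the same in the conductor-like model of acetonitrile for 133, the other way round for none and too close to call for 30; this pair is among those counted. Turning to a further pair of the class, take the gap in the gas phase as the estimate of the gap in the conductor-like model of acetonitrile, usually to within 0.9 kcal/mol; against a gap's 0.4 kcal/mol, a barrier's own median move is 2.4 kcal/mol: twice as much or more; these numbers are on the change of medium alone, not on how true the continuum model is. This pair's gap moves by 2.0 kcal/mol, beyond the allowance of 0.9 kcal/mol; and the order that is called in the gas phase cannot be called in the conductor-like model of acetonitrile.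

How often such an estimate holds was counted on some computed cases of the class; for further cases it may hold less often.

Outside that comparison, on the same geometries, the more reliable ωB97M-V/def2-TZVP gives gas-phase barriers of 26.6 kcal/mol for the 3-chlorophenyl member and 24.6 kcal/mol for the 2-methoxyphenyl member.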